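Every bond stays in place across this step: each atom keeps its partners, and the drawing at the end is the drawing at the beginning. Look at `[NH:2]([C:6](=[O:7])[C:1](=[O:4])c1cc(Cc2ccc(cc2)Cl)n2c1cccc2)[c:5]1cccnc1`, molecule A, and at `c1([C@@H:10](C)[C:14](=[O:13])[NH:11][c:9]2nccn[cH:12]2)ccc(CC(C)C)cc1`, molecule B. Each shows a turn about the carbon-nitrogen bond in an N-aryl amide. At the moving part the two drawings read alike: a carbonyl carbon is bonded to a nitrogen, and that nitrogen carries one hydrogen and one six-membered aromatic ring with ring nitrogen in it. The differences sit at either end of the axis. C6 is bonded to C1, a second carbonyl carbon bearing O4, and C1 in turn sits on a five-membered ring fused to a six-membered ring. C14 is bonded to C10, a carbon bearing a methyl group and a benzene ring. The ring on N2 holds one ring nitrogen; the ring on N11 holds two. The neural network potential OrbMol v2 gave both geometries and energies.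

Begin with molecule A. Which neighbour faces O7? The side of O7 of molecule A is held by C5 in the starting form and by H2 in the final form. And the axis? C6-N2 of molecule A goes from 1.35 Å in the starting form to 1.44 Å at the top of the barrier and to 1.36 Å in the final form. Now put your finger on the amide hydrogen and on the ketone oxygen. In the starting form the contact H2···O4 of molecule A is 2.0 Å, at the top of the barrier 3.7 Å, in the final form 3.8 Å. Does anything else move? N2-C5 of molecule A turns as well on the way, and a turn about C6-C1 of molecule A comes with the motion. Counting starts at the starting minimum, with gas-phase electronic energy. What is the price? You pay a climb of 22.4 kcal/mol to the saddle point for molecule A. A single starting conformer stands behind each barrier. The step of molecule A ends 6.8 kcal/mol above its start. The potential stands in for ωB97M-V with def2-TZVPD.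

Turn to molecule B. Which group faces O13? In the starting form C9 of molecule B stands on the side of O13, and in the final form H11 does. What does the saddle look like? At the top of the barrier both groups on N11 of molecule B lean toward O13, one on each face of the carbonyl plane. Read the two torsions together. The torsion O13-C14-N11-H11 of molecule B is about 175° in the starting form, 68° at the top of the barrier and about 20° in the final form, and the torsion O13-C14-N11-C9 of molecule B is about 0° in the starting form, -68° at the top of the barrier and about 170° in the final form. C14-N11 of molecule B goes from 1.37 Å in the starting form to 1.45 Å at the top of the barrier and to 1.39 Å in the final form. Look at the nitrogen itself. The sum of the three bond angles at N11 of molecule B reads about 345° at the top of the barrier, against 360° in the starting form and 354° in the final form. And on the carbonyl side? C14-C10 of molecule B moves from 1.53 Å through 1.51 Å at the top of the barrier to 1.53 Å, and at the top of the barrier C14-O13 of molecule B comes to 1.20 Å; it is 1.21 Å in the starting form and 1.21 Å in the final form. What of the ring with its two ring nitrogens? The group joined through N11-C9 of molecule B turns as well, and the departure from flat about N11-C9 of molecule B is about 5° in the starting form, about 30° at the top of the barrier and about 65° in the final form. The bill here reads a climb of 15.8 kcal/mol to the saddle point for molecule B. A single way over the top was found for each molecule, and others may exist. The end of molecule B lies 3.9 kcal/mol above the start, which leaves a barrier of 11.9 kcal/mol for the way back of molecule B. Molecule B passes over a barrier 6.6 kcal/mol lower than that of molecule A. Set the drawings side by side once again: the second carbonyl on C6, the methyl-bearing carbon on C14, and the two different rings on nitrogen. These are different molecules, so a gap in barrier need not come from the axis alone.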